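`CS[C:3]([CH2:2][CH2:8][CH:7]=[CH2:9])=[CH2:5]`

C9-C5 forms and C8-C2 breaks in the reaction as drawn: `CS[C:3]([CH2:2][CH2:8][CH:7]=[CH2:9])=[CH2:5]>>CS[C:3](=[CH2:2])[CH2:5][CH2:9][CH:7]=[CH2:8]`. The step drawn here, read from left to right, is a Cope rearrangement. The reactant is an open chain of six carbons, running C5, C3, C2, C8, C7, C9, with a double bond at each end. C5 is a methylene end, double-bonded to C3. C3 bears no hydrogen: it carries the sulfur of a methylthio group and is singly bonded to C2. C2 and C8 are methylene carbons, and the single bond between them is the one that breaks. C7 bears one hydrogen, is singly bonded to C8 and double-bonded to C9, the other methylene end. Hydrogen aside, the methylthio group is the one substituent on these six atoms. The chain can be read as two three-carbon units, C5, C3, C2 and C9, C7, C8, held by C8-C2, with the sulfur on the middle carbon of the one unit and a hydrogen on the middle carbon of the other. At the saddle point the six reacting atoms form a ring with a chair shape. C9-C5 forms, joining the two chain ends. C8-C2 breaks. C3-C5 drops to a single bond and C9-C7 drops to a single bond; C2-C3 rises to a double bond and C7-C8 rises to a double bond. The new chain runs C2, C3, C5, C9, C7, C8: C2 and C8 are now the methylene ends, C5 and C9 the inner methylene carbons, and the sulfur stays on C3. Read with its labels removed, the product is the same molecule as the reactant, `C=CCCC(=C)SC`. The geometries come from B3LYP-D3(BJ)/def2-SVP; the barriers, electronic energies in the gas phase, count from the reactant at its lowest located minimum. Between B3LYP-D3(BJ)/def2-SVP and B3LYP-D3(BJ)/def2-TZVP this step's barrier moves by +1.4 kcal/mol: from 31.8 kcal/mol to 33.2 kcal/mol. The class's own record, 506 steps computed alike: a median move of -0.3 kcal/mol, eight of ten from -1.0 kcal/mol to +0.7 kcal/mol: this step lies over the upper end of that span. The class's median move, -0.3 kcal/mol, is small: what counts on a next step of this class computed alike is the allowance: the barrier at B3LYP-D3(BJ)/def2-SVP with the median added came within 1.0 kcal/mol of the barrier at B3LYP-D3(BJ)/def2-TZVP in eight of ten or more of these steps. For this step the sum did not come within the allowance: 31.5 kcal/mol, 1.7 kcal/mol from its barrier at B3LYP-D3(BJ)/def2-TZVP.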